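I have one drawing to go on: `c1cc(-c2[cH:2][c:4](n3ncc(-c4ccccc4)c3n2)[O:5][C:9](C)(C)[CH:8]=[CH2:6])ccc1>>C[C:9](C)=[CH:8][CH2:6][C@H:2]1[C:4](n2ncc(-c3ccccc3)c2N=C1c1ccccc1)=[O:5]`. The forecaster pictured a six-atom array of C2, C4, O5, C9, C8 and C6. This is the Claisen rearrangement of an allyl aryl ether.

I read the drawing before I go on. In the reactant, O5 links C4 of the fused ring to C9. C9 carries two methyl groups and C8. C8 is double-bonded to the methylene end C6. C2 is the ring carbon next to C4, and it bears one hydrogen. In the product, C6 is bonded to C2 and C4 is a carbonyl carbon. So C6-C2 forms and C9-O5 breaks. C6-C8 drops to a single bond and C8-C9 becomes a double bond.

Now the height of the barrier. The forecaster reasoned that the ring would give up its aromatic character at the transition state, and that this would cost energy. It argued that several features would lower that cost. It reasoned that the tertiary C9 would weaken its bond to oxygen, and that the departing allyl fragment would be well stabilized. It judged that the fused ring would make the oxygen a good leaving group. It thought this ring would be less aromatic than benzene. The forecaster argued that the emerging carbonyl at C4 would gain amide-like stabilization from the bridgehead nitrogen. It assumed that the new bond would form at an unhindered methylene end. A barrier below that of a plain aryl ether should follow.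

Next, the lengths. The forecaster reasoned that the same features would stretch C9-O5 well beyond its normal length at the saddle point. It expected C6-C2 to remain long there. It thought the ring carbon would have to lose its aromatic character before bonding firmly.

That is the whole forecast. I turn to the calculation.

The neural network potential OrbMol v2 gave structures and energies. The measure is gas-phase electronic energy, from the starting minimum, if nothing else is said.

I note the overall energy of the step: a reaction energy of -10.6 kcal/mol between the minima at either end. How high is the saddle point? The computation yields a barrier of 22.9 kcal/mol. The blind forecast of 28.0 kcal/mol for the barrier turned out 5.1 kcal/mol too high. The path was followed from one starting conformer.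

How far has each bond changed at the saddle point? The bond orders are Wiberg values, taken from GFN2-xTB. Around C4, I read C4-C2 with a bond order of 1.25 at the transition state and O5-C4 with a bond order of 1.48. On the other side of the array I find C8-C9 with a bond order of 1.34 and C6-C8 with a bond order of 1.57. For the bond that forms and the bond that breaks I have C6-C2 with a bond order of 0.26 and C9-O5 with a bond order of 0.25.

Now the lengths, one bond at a time. I take the breaking bond and find C9-O5 measuring 1.47 Å at the reactant end of the path. The saddle point shows C9-O5 measuring 2.10 Å in the transition state. The guess of 2.25 Å for C9-O5 ended up 0.15 Å too long.

The forming bond comes next. The optimised structure shows C6-C2 of length 1.57 Å at the path's product end. The saddle point holds C6-C2 at 2.33 Å at the transition state. The guess of 2.42 Å for C6-C2 lay 0.09 Å too long. The potential approximates ωB97M-V/def2-TZVPD. A shift fitted to DFT on similar steps lowered the energy of the saddle point by three tenths of a kcal/mol.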